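Two bonds have to be made, and it pays to name them from the labelled reaction `C/[N+:2]([CH2-:4])=[CH:7]/C#N.CO[C:1](C)=[CH2:5]>>CO[C@@:1]1(C)[CH2:4][N:2](C)[C@@H:7](C#N)[CH2:5]1`. C7-C5 forms, joining the carbon that bears the cyano group to the methylene end of the alkene. C4-C1 forms, joining the methylene carbon on nitrogen to the alkene carbon that carries the methoxy and methyl groups. C5-C1, drawn double in `[CH2:5]=[C:1](C)OC`, drops to a single bond, as does the N2-C7 double bond. No drawn bond breaks. The product `CO[C@:1]1(C)[CH2:5][C@H:7](C#N)[N:2](C)[CH2:4]1` holds C1, C4, N2, C7 and C5 in a ring of five atoms. The saddle point located for this step has the endo shape, and its geometry, like those of the minima on both sides, was optimised at B3LYP-D3(BJ)/def2-SVP in the gas phase. Endo and exo go by the alkene's methyl group here, and not by its ether group.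

What must be known before a barrier can be quoted at all? A convention has to be fixed: energies are given in electronic energy at B3LYP-D3(BJ)/def2-SVP in the gas phase, unless something else is named, and a barrier is counted from the separated molecules. How high, then, does the saddle point stand at the geometry's own level? The optimisation yields a barrier of 5.8 kcal/mol in electronic energy above the separated molecules at B3LYP-D3(BJ)/def2-SVP in the gas phase.

How far can that number be trusted as a property of the step, and how far does it belong to the level? The other levels are single points on the same optimised structures, and each has to be asked in turn. What does the other basis set paired with the same functional give? The answer is a barrier of 10.2 kcal/mol in electronic energy above the separated molecules at B3LYP-D3(BJ)/def2-TZVP//B3LYP-D3(BJ)/def2-SVP in the gas phase. And the two levels built on the second functional? One of them returns a barrier of 7.9 kcal/mol in electronic energy above the separated molecules at M06-2X/6-311+G(d,p)//B3LYP-D3(BJ)/def2-SVP in the gas phase. From the remaining one comes a barrier of 5.4 kcal/mol in electronic energy above the separated molecules at M06-2X/6-31G(d)//B3LYP-D3(BJ)/def2-SVP in the gas phase.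

Is the ring closure paid back in energy? The geometry's own level finds a -50.2 kcal/mol reaction energy in electronic energy between the separate, relaxed molecules of the two sides at B3LYP-D3(BJ)/def2-SVP in the gas phase. The next level has a -43.8 kcal/mol reaction energy in electronic energy between the separate, relaxed molecules of the two sides at B3LYP-D3(BJ)/def2-TZVP//B3LYP-D3(BJ)/def2-SVP in the gas phase. The third single point brings a -56.3 kcal/mol reaction energy in electronic energy between the separate, relaxed molecules of the two sides at M06-2X/6-311+G(d,p)//B3LYP-D3(BJ)/def2-SVP in the gas phase. The fourth brings a -61.6 kcal/mol reaction energy in electronic energy between the separate, relaxed molecules of the two sides at M06-2X/6-31G(d)//B3LYP-D3(BJ)/def2-SVP in the gas phase.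

What remains to be asked is the shift of each barrier against the geometry's own level, in the same order. Set against B3LYP-D3(BJ)/def2-SVP, B3LYP-D3(BJ)/def2-TZVP//B3LYP-D3(BJ)/def2-SVP raises the barrier, counted from the separated molecules, by 4.4 kcal/mol, both in electronic energy in the gas phase. Set against B3LYP-D3(BJ)/def2-SVP, M06-2X/6-311+G(d,p)//B3LYP-D3(BJ)/def2-SVP raises the barrier, counted from the separated molecules, by 2.1 kcal/mol, both in electronic energy in the gas phase. Set against B3LYP-D3(BJ)/def2-SVP, M06-2X/6-31G(d)//B3LYP-D3(BJ)/def2-SVP moves the barrier, counted from the separated molecules, by 0.4 kcal/mol, which counts as about the same, both in electronic energy in the gas phase.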